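`C=C[N:1]=[N+:5]=[N-:9].C[C:2](CO)=[CH2:3]>>C=C[N:1]1[N:5]=[N:9][CH2:3][C@@:2]1(C)CO`

`COC[N:1]=[N+:5]=[N-:9].C[C:2](CO)=[CH2:3]>>COC[N:1]1[N:5]=[N:9][CH2:3][C@:2]1(C)CO`

One class holds both reactions shown: taken from left to right as drawn, either one is a 1,3-dipolar cycloaddition of an azide to an alkene.

The vinyl member and the methoxymethyl member start from the same alkene, with a methyl group and a hydroxymethyl group on C2 and a methylene end at C3. Each left-hand side is two separate molecules: that alkene and an azide, whose nitrogen chain runs N1, N5, N9, with a formal plus charge on N5 and a formal minus charge on N9. Each right-hand side is one molecule with no formal charges, built around a ring of five atoms: N1, N5, N9, C3, C2. The right-hand side has two bonds that the left-hand side lacks, N1-C2 and N9-C3, in both members. C2-C3 drops to a single bond, and N1-N5 drops to a single bond. The one changed group sits on N1, an atom whose bonds change, and it stays there on both sides. In the vinyl member, N1 carries a vinyl group, bonded directly to one carbon of its carbon-carbon double bond. In the methoxymethyl member, N1 carries a methylene carbon, with the oxygen and its methyl group bonded beyond it.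

The reaction energies compared are electronic ones, from the single level B3LYP-D3(BJ)/def2-SVP; which member has the lower, that is the more negative, reaction energy is said only for differences above 1.0 kcal/mol; reactants and products keep their gas-phase structures, and the solvent model is applied to these in a single-point calculation; for both members the reaction energy is taken between the separate, relaxed molecules of the two sides, right-hand side less left-hand side.

The vinyl member has a reaction energy of -31.0 kcal/mol in the gas phase, the methoxymethyl member one of -35.3 kcal/mol; the methoxymethyl member's reaction energy is the lower of the two, by 4.3 kcal/mol.

Taken in a conductor-like polarizable continuum model of toluene, the reaction energy is -31.7 kcal/mol in the vinyl member's case and -35.3 kcal/mol in the methoxymethyl member's: a difference of 3.6 kcal/mol, and the methoxymethyl member lies lower.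

Run the methoxymethyl member's reaction forwards and the vinyl member's backwards, on paper: the energy of that exchange is the methoxymethyl member's reaction energy less the vinyl member's.

The shifts from the gas phase to the conductor-like model of toluene are -0.7 kcal/mol (the vinyl member) and 0.0 kcal/mol (the methoxymethyl member); the difference was -4.3 kcal/mol and becomes -3.6 kcal/mol: a change of 0.7 kcal/mol.

For this class the count runs over 837 pairs, which draw on 758 reactions: one reaction energy shifts by 0.5 kcal/mol and a pair's difference by 0.3 kcal/mol (median sizes); in eight pairs out of ten the difference changes by 0.7 kcal/mol at most; 574 pairs can be ranked in the gas phase, and in the conductor-like model of toluene the ranking is unchanged in 541, reversed in none and lost, as too close, in 33; the pairs counted for the class include this pair.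

In the case of one more pair from this class, the difference in the gas phase is kept as the estimate in the conductor-like model of toluene, with 0.7 kcal/mol either way covering eight cases out of ten; the ranking is kept in 541 of 574 ranked pairs; single reaction energies are shifted more, but less than twice as much: 0.5 kcal/mol against 0.3 kcal/mol in the median; the accuracy of the continuum model is not what these counts test.

Held against that rule, this pair's difference changes by 0.7 kcal/mol, within the rule's 0.7 kcal/mol; in the gas phase as in the conductor-like model of toluene, the lower reaction energy belongs to the methoxymethyl member.

How often such an estimate holds was counted on some computed cases of the class; for further cases it may hold less often.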